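On the drawing `CO[C:9]1=[CH:5][C@@H:8]2[CH:10]=[C:6](c3ccccc3)[C@H:11]1[C:3](=O)[O:4]2>>O=[C:3]=[O:4].CO[c:9]1[cH:11][c:6](-c2ccccc2)[cH:10][cH:8][cH:5]1`, a phenyl group sits on C6 and a methoxy group on C9, and both of these carbons are bonded to C11, which also carries the carbonyl carbon C3. As drawn, from left to right, this step is a retro-Diels-Alder loss of carbon dioxide from the bicyclic adduct of a 2-pyrone and an alkyne. The starting material `CO[C:9]1=[CH:5][C@@H:8]2[CH:10]=[C:6](c3ccccc3)[C@H:11]1[C:3](=O)[O:4]2` is a bridged lactone. C8 and C11 are its bridgeheads, each with one hydrogen, and three two-atom bridges join them: C5 and C9, with a double bond between them; C10 and C6, also doubly bonded; and the ester link of C3 and O4, where C3 carries the carbonyl oxygen. The six carbons C5, C6, C8, C9, C10 and C11 make a six-membered ring with two double bonds in it. C5 and C10 each have one hydrogen and are the neighbours of C8, the carbon that bears O4. Two bonds break in this step: C11-C3 and C8-O4. The ester bridge leaves as carbon dioxide `O=[C:3]=[O:4]`, and O4-C3 rises to a double bond. The other product is `CO[c:9]1[cH:5][cH:8][cH:10][c:6](-c2ccccc2)[cH:11]1`, with a new benzene ring in which C8 and C11 each bear one hydrogen and nothing of the old bridge. Barriers from the reactant at its lowest located minimum, in electronic energy, in the gas phase, on geometries optimised at B3LYP-D3(BJ)/def2-SVP. This step's barrier reads 11.5 kcal/mol at B3LYP-D3(BJ)/def2-SVP and 16.2 kcal/mol at ωB97M-V/def2-TZVP, a move by +4.7 kcal/mol. For that change the class's median is +4.8 kcal/mol over 357 steps computed alike; eight of ten lie between +4.3 kcal/mol and +5.3 kcal/mol; this step lies inside that span. For a next step of this class computed alike, add the class's median to its barrier at B3LYP-D3(BJ)/def2-SVP and allow 0.5 kcal/mol either way for the barrier at ωB97M-V/def2-TZVP: it held in eight of ten or more of these steps. If nothing is added, this step's barrier at B3LYP-D3(BJ)/def2-SVP is 4.7 kcal/mol off the one at ωB97M-V/def2-TZVP; once the median is added the distance is 0.1 kcal/mol (the sum: 16.3 kcal/mol): within the allowance. This step belongs to the 357 steps counted.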